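Question: in the step `CC(=O)O[C:9]1=[CH:2][C@H:5](C)[S:1](=O)(=O)[CH2:8]1>>CC(=O)O[C:9](/[CH:2]=[CH:5]/C)=[CH2:8].O=[S:1]=O`, how high is the barrier, how long do the two bonds to S1 get, and what does the top of the path look like?

The forecaster saw the structures, the bonds that change, the level, the medium and the question, and it saw no number of the calculation. The structures show a five-membered ring with one sulfur atom. S1 carries two oxygens and is bonded to C5 and C8. C5 bears a methyl group, C8 is a methylene, C9 bears the oxygen of the ester group, and the drawn double bond runs from C9 to C2. Across the arrow, C5-S1 and C8-S1 break, and S1 leaves with its two oxygens as sulfur dioxide. C5-C2 rises to a double bond, C9-C8 rises to a double bond, and C2-C9 drops to a single bond. No bond forms.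

The step drawn here, read from left to right, is a cheletropic loss of sulfur dioxide from a 3-sulfolene to a diene.

The forecaster reasoned that the ring would open through a single transition state. It argued that both bonds to S1 should have to come a long way before relaxation to the diene and free sulfur dioxide could set in. The departure of so stable a small molecule should help to pay for the two broken bonds. The ester group on C9 should help a little through conjugation with the emerging diene. Those costs and helps should together fix the forecaster's figure for the barrier.

The forecaster assumed that each bond to sulfur should lengthen clearly at the top of the path. It reasoned that C5-S1 should be the weaker bond, since the methyl group on C5 should stabilise partial radical or charge character there. It expected C5-S1 to be stretched further than C8-S1, the bond to the unsubstituted methylene. The forecaster pictured the top of the path with the bonds stretched, the diene not yet planar and the sulfur still pyramidal. It judged that such a structure should count as a central transition state.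

Now the calculation. Barriers are counted from the minimum at the reactant end of the path; unless something else is named they are given in electronic energy, in the gas phase, at ωB97M-V/def2-TZVP//B3LYP-D3(BJ)/def2-SVP. For the loss of sulfur dioxide from this ring, the calculation gives a barrier of 32.3 kcal/mol in electronic energy above the minimum at the reactant end of the path at ωB97M-V/def2-TZVP//B3LYP-D3(BJ)/def2-SVP in the gas phase. The blind forecast of 35.0 kcal/mol for the barrier in electronic energy above the minimum at the reactant end of the path at ωB97M-V/def2-TZVP//B3LYP-D3(BJ)/def2-SVP in the gas phase lies 2.7 kcal/mol over the calculated value. The same step carries a 13.5 kcal/mol reaction energy in electronic energy between the minima at the two ends of the path at ωB97M-V/def2-TZVP//B3LYP-D3(BJ)/def2-SVP in the gas phase.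

The structure at the top of the path has a single imaginary frequency of 248i cm-1. Along the path the bonds change in one stage. Of the stretching of the two breaking bonds in the imaginary mode, C5-S1 makes up 44%, and of the stretching of the two breaking bonds in the imaginary mode, C8-S1 makes up 56%.

The lengths come next. The carbon that bears the methyl group has C5-S1 at 1.86 Å at the reactant end of the path, and the same bond reaches C5-S1 at 2.45 Å at the transition state. The forecast of 2.50 Å for C5-S1 is 0.05 Å longer than the calculated value and counts as a hit. The methylene end of the ring has C8-S1 at 1.84 Å at the reactant end of the path, and this bond reaches C8-S1 at 2.15 Å at the transition state. The forecast of 2.30 Å for C8-S1 is 0.15 Å longer than the calculated value and counts as a hit.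

What remains is how far the bonds have come. The charges are IAO charges and the bond orders are of Wiberg's kind, in the IAO basis, at B3LYP-D3(BJ)/def2-SVP. The two bonds to sulfur appear as C5-S1 with a bond order of 0.28 at the transition state and C8-S1 with a bond order of 0.44. Along the carbon chain, the optimised structure has C5-C2 with a bond order of 1.40, C9-C8 with a bond order of 1.27 and C2-C9 with a bond order of 1.45. The sulfur atom appears as S1 with a charge of 1.90 e at the reactant end of the path and as S1 with a charge of 1.51 e at the transition state. The step as computed has a synchronicity of 0.83 at the transition state. C5-S1 stands at 62% of its change in bond order at the transition state, and C8-S1 stands at 44% of its change in bond order. The two breaking bonds have made 53% of their change in bond order on average. The blind forecast that the transition state would be central holds: the transition state is central.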